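`CO[C:3]1=[CH:4][C@H:6](c2ccccc2)[S:7](=O)(=O)[CH2:2]1>>CO[C:3](/[CH:4]=[CH:6]/c1ccccc1)=[CH2:2].O=[S:7]=O`

`CC(=O)[C:3]1=[CH:4][C@H:6](c2ccccc2)[S:7](=O)(=O)[CH2:2]1>>CC(=O)[C:3](/[CH:4]=[CH:6]/c1ccccc1)=[CH2:2].O=[S:7]=O`

The two reactions drawn here belong to one class: read from left to right, each is a cheletropic loss of sulfur dioxide from a 3-sulfolene to a diene.

What stays the same in the methoxy member and the acetyl member is the ring and what happens to it. Each reactant is a five-membered cyclic sulfone with a phenyl group on the ring. The sulfur, S7, carries two oxygens and is joined to the methylene carbon C2 and to C6, the ring carbon that bears the phenyl group. The alkene carbons C3 and C4 complete the ring, with C3 bonded to C2 and C4 bonded to C6.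

In both members two bonds break, C6-S7 and C2-S7, and the drawing marks no bond that forms between atoms previously apart. Within the carbon chain that remains, C6-C4 rises to a double bond, C3-C2 rises to a double bond, and C4-C3 drops to a single bond.

The one group that is changed stands on C3: a methoxy group, bound through its oxygen, in the methoxy member, and an acetyl group, bound through its carbonyl carbon, in the acetyl member. C3 belongs to neither bond that breaks. It is bonded directly to C2, which loses its bond to S7, and it is an atom of both C3-C2 and C4-C3.

Each reaction gives sulfur dioxide, which holds S7 and its two oxygens, and an open-chain diene. That diene runs from the methylene end C2 through C3 and C4 to C6, with the phenyl group on C6 and the varied group on C3, and its C6-C4 double bond is drawn trans.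

No lower barrier is named where the two lie within 1.0 kcal/mol; all barriers here are electronic energies in the gas phase; the geometries come from B3LYP-D3(BJ)/def2-SVP for both levels; for either member a barrier is the height above the reactant at its lowest located minimum.

The methoxy member's barrier stands at 27.7 kcal/mol and the acetyl member's at 25.2 kcal/mol at M06-2X/def2-TZVP; the acetyl member's is the lower by 2.5 kcal/mol.

For the methoxy member the barrier at ωB97M-V/def2-TZVP is 29.9 kcal/mol, for the acetyl member it is 28.0 kcal/mol: the acetyl member has the lower barrier, by 1.9 kcal/mol.

Set against M06-2X/def2-TZVP, ωB97M-V/def2-TZVP moves the methoxy member's barrier by +2.2 kcal/mol and the acetyl member's by +2.8 kcal/mol: the gap (the acetyl member's barrier less the methoxy member's) goes from -2.5 kcal/mol to -1.9 kcal/mol and so moves by 0.6 kcal/mol.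

For the 397 pairs counted in this class, which 293 reactions make up, a single barrier moves by a median of 2.1 kcal/mol, the gap of a pair by a median of 0.2 kcal/mol, signs left aside; eight of ten gaps stay within 0.4 kcal/mol; among the 240 pairs with a called gap at M06-2X/def2-TZVP the order is the same at ωB97M-V/def2-TZVP for 227, the other way round for none and too close to call for 13; this pair is one of those counted.

Turning to a further pair of the class, the gap at M06-2X/def2-TZVP stands for the gap at ωB97M-V/def2-TZVP, give or take 0.4 kcal/mol in eight cases of ten; the barriers themselves move at least twice as far: 2.1 kcal/mol in the median against 0.2 kcal/mol; these numbers leave aside how near either level comes to the truth.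

For this pair the gap's move is 0.6 kcal/mol: beyond the 0.4 kcal/mol that covers eight cases of ten; the acetyl member has the lower barrier at M06-2X/def2-TZVP and at ωB97M-V/def2-TZVP alike: the order holds.

How often such an estimate holds was counted on some computed cases of the class; for further cases it may hold less often.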